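`[BH3-:7][NH3+:9].N#CC[N:5]=[CH2:4]>>[BH2:7][NH2:9].N#CC[NH:5][CH3:4]`

`[BH3-:7][NH3+:9].Brc1ccc([N:5]=[CH2:4])cc1>>[BH2:7][NH2:9].Brc1ccc([NH:5][CH3:4])cc1`

One class holds both reactions shown: taken from left to right as drawn, either one is a transfer of two hydrogens from an amine borane to an imine.

Single change between the two drawings: the group on N5, cyanomethyl in the cyanomethyl member, 4-bromophenyl in the 4-bromophenyl member. The rest goes once for both. Left-hand side: two molecules, the amine borane, where B7 carries H7 and N9 carries H9, and the imine, where N5 is double-bonded to the methylene carbon C4. Right-hand side: two molecules again, the boron-nitrogen molecule stripped of H7 and H9, and a secondary amine. New on the right are H9-N5 and H7-C4. C4 is a methyl carbon there. Gone are H9-N9 and B7-H7, and C4-N5 drops to a single bond. Placement of the varied group: right on N5, one of the atoms whose bonds change, on both sides. In the cyanomethyl member it is bonded to N5 through its methylene carbon, and the cyano group is further off, on that carbon. In the 4-bromophenyl member a ring carbon is bonded to N5, and the bromine stands on the ring carbon para to it.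

Lower means more negative or less positive, and a lower member is named only where the two differ by more than 1.0 kcal/mol; the same structures, optimised at B3LYP-D3(BJ)/def2-SVP, are used for both kinds of energy, and the harmonic frequencies come from that level; the level B3LYP-D3(BJ)/def2-SVP and the gas phase are common to the four reaction energies; both reaction energies are defined alike: the difference between the separate, relaxed molecules of the two sides, with the left-hand side subtracted; the conditions behind a free energy are an ideal gas at 1 atm for each molecule, and 298.15 K.

The cyanomethyl member's reaction energy in electronic energy amounts to -35.3 kcal/mol, the 4-bromophenyl member's to -36.0 kcal/mol, 0.7 kcal/mol from each other: no lower member is named.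

Taken in free energy, the reaction energy is -33.5 kcal/mol in the cyanomethyl member's case and -34.9 kcal/mol in the 4-bromophenyl member's: the 4-bromophenyl member is lower in reaction energy by 1.4 kcal/mol.

The 4-bromophenyl member's reaction energy less the cyanomethyl member's equals the energy of an exchange on paper, in which the 4-bromophenyl member's reaction runs forwards and the cyanomethyl member's backwards.

The shifts from electronic energy to free energy are +1.8 kcal/mol (the cyanomethyl member) and +1.1 kcal/mol (the 4-bromophenyl member); that takes the difference from -0.7 kcal/mol to -1.4 kcal/mol: a change of 0.7 kcal/mol.

The count for this class covers 151 pairs built from 125 reactions: 0.4 kcal/mol is the median size of a difference's change, 2.0 kcal/mol that of a reaction energy's shift; in eight pairs out of ten the change is 0.8 kcal/mol or less; a lower member is named in electronic energy in 95 pairs; in free energy that member stays lower in 83, gives way in none, and the call is too close in 12; this pair was itself counted.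

If the pair is a new one of this class, carry the difference in electronic energy over unchanged; eight times out of ten the difference in free energy lies within 0.8 kcal/mol of that; the ranking is kept in 83 of 95 ranked pairs; for a single reaction energy the median shift is 2.0 kcal/mol, two times the difference's 0.4 kcal/mol or more; the counts compare one setting with the other and give no verdict on the harmonic treatment.

In this pair the difference changes by 0.7 kcal/mol, within the rule's 0.8 kcal/mol; no ranking can be given in electronic energy; in free energy the 4-bromophenyl member is the lower.

How often such an estimate holds was counted on some computed cases of the class; for further cases it may hold less often.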